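The question set: follow the step `[CH:6]#[N+:8][NH-:1].CO[C@@H](C)[CH:7]=[O:9]>>CO[C@@H](C)[C@@H:7]1[NH:1][N:8]=[CH:6][O:9]1` along its path, from the two reactants to the ring, and state where its transition state lies and how high its barrier stands.

The reacting atoms form a ring of five atoms: C6, N8 and N1 from `[CH:6]#[N+:8][NH-:1]`, C7 and O9 from `CO[C@@H](C)[CH:7]=[O:9]`. As drawn, from left to right, this step is a 1,3-dipolar cycloaddition of a nitrile imine to a carbonyl group. On the left, C6 carries one hydrogen and is triply bonded to N8. N8 carries the formal positive charge, and N1, with its hydrogen, the formal negative charge. In the other reactant, C7 is the carbonyl carbon, double-bonded to O9 and joined to the carbon that bears the methoxy and methyl groups.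

The product `CO[C@@H](C)[C@@H:7]1[NH:1][N:8]=[CH:6][O:9]1` shows what must change. Two bonds form, C6-O9 and N1-C7, and they close the ring. O9 now stands between C6 and C7, and N1 between N8 and C7. O9-C7 drops to a single bond. C6-N8 is drawn triple on the left and double on the right, and neither formal charge remains. The carbon with the methoxy and methyl groups lies outside the ring, and C7 is drawn as a stereocentre.

The calculation has to say what lies between these two drawings. What follows is electronic energy at B3LYP-D3(BJ)/def2-SVP in the gas phase wherever nothing else is named, with each barrier counted from the complex of the two partners. Bond orders are Wiberg bond orders in the IAO basis. The path has a single stage.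

How far apart do C6 and O9, and N1 and C7, stand at a point on the way up? In the calculation, at 26% of the stretch of the path in which the bonds change the electronic energy at B3LYP-D3(BJ)/def2-SVP in the gas phase is 8.7 kcal/mol above the complex of the two partners, with C6-O9 at 2.35 Å (bond order 0.10), N1-C7 at 2.31 Å (0.18).

Where does the transition state lie? The transition state lies at 44% of the stretch of the path in which the bonds change.

How high is the barrier? The optimised saddle point gives an 11.0 kcal/mol barrier in electronic energy above the complex of the two partners at B3LYP-D3(BJ)/def2-SVP in the gas phase. Beside it stands an 11.0 kcal/mol barrier in electronic energy above the complex of the two partners at ωB97M-V/def2-TZVP//B3LYP-D3(BJ)/def2-SVP in the gas phase.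

Is that transition state early or late by bond order? The two forming bonds have made 27% of their change in bond order at the transition state, on average: by that measure (under 40% early, over 60% late) it is early; where it lies on the way, in per cent of the stretch, is another measure.

And how far apart do C6 and O9, and N1 and C7, stand beyond the saddle point? On the computed path, at 50% of the stretch of the path in which the bonds change the electronic energy at B3LYP-D3(BJ)/def2-SVP in the gas phase is 10.5 kcal/mol above the complex of the two partners, with C6-O9 at 2.05 Å (bond order 0.32), N1-C7 at 2.08 Å (0.40). The point at 50% of that stretch is not the path's end: its energy stands 56.0 kcal/mol above the minimum at the product end of the path. The computed step has a reaction energy of -45.5 kcal/mol in electronic energy between the minima at the two ends of the path at B3LYP-D3(BJ)/def2-SVP in the gas phase.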